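`[CH:4]#[N+:7][S-:2].C[C:9](C)=[CH:1]OC(F)(F)F`

Look at one position today: the group on C4. Four groups are tried there: hydrogen, methyl, difluoromethyl and cyanomethyl.

Here is the hydrogen member as drawn: `[CH:4]#[N+:7][S-:2].C[C:9](C)=[CH:1]OC(F)(F)F>>C[C:9]1(C)[S:2][N:7]=[CH:4][C@@H:1]1OC(F)(F)F`. One reactant carries the chain C4, N7, S2, with a triple bond from C4 to N7, a formal plus charge on N7 and a formal minus charge on S2. The other is an alkene, with two methyl groups on C9 and, on C1, a hydrogen and a trifluoromethoxy group. What happens to these atoms? Two bonds form, C4-C1 and S2-C9, and C1-C9 drops to a single bond. The product `C[C:9]1(C)[S:2][N:7]=[CH:4][C@@H:1]1OC(F)(F)F` is a five-membered ring. In it, a double bond joins N7 and C4.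

Now swap the group. The methyl member starts from `C[C:4]#[N+:7][S-:2]`, the difluoromethyl member from `FC(F)[C:4]#[N+:7][S-:2]` and the cyanomethyl member from `N#CC[C:4]#[N+:7][S-:2]`. The alkene stays the same in all four. Where does the change sit? Directly on C4, one of the two carbons that take up a new bond to each other, and two bonds away from S2.

How can you sort the members as drawn? Hydrogen puts no carbon on C4, and the other three each put one carbon there. That carbon bears three hydrogens in methyl, two fluorines and a hydrogen in difluoromethyl, and a cyano group and two hydrogens in cyanomethyl. You can also cut the set another way: the groups hydrogen and methyl hold nothing but carbon and hydrogen, while difluoromethyl and cyanomethyl hold a further element.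

That leaves you with open questions. How high is each barrier, what does each transition state look like, and which other quantity changes from member to member along with the barrier?

Before any energy, here are the ground rules: what follows is electronic energy at ωB97M-V/def2-TZVP on geometries from B3LYP-D3(BJ)/def2-SVP in the gas phase wherever nothing else is named, with each barrier counted from the separated molecules. How high is the climb, then? Here the calculation finds the members, in rising order of the barrier in electronic energy above the separated molecules at ωB97M-V/def2-TZVP//B3LYP-D3(BJ)/def2-SVP in the gas phase: the cyanomethyl member, 8.9 kcal/mol, and the difluoromethyl member, 9.7 kcal/mol, about the same; the methyl member, 12.7 kcal/mol, and the hydrogen member, 13.2 kcal/mol, about the same. The series covers a range of 4.3 kcal/mol between the lowest and the highest value of the barrier in electronic energy above the separated molecules at ωB97M-V/def2-TZVP//B3LYP-D3(BJ)/def2-SVP in the gas phase in the series.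

What does the saddle point look like? The transition state is early in all four members. Take the distance between the two carbons that join. The optimised structures have C4-C1 at 2.17 Å at the transition state of the hydrogen member and C4-C1 at 2.19 Å at the transition state of the methyl member. Beside these stand C4-C1 at 2.16 Å at the transition state of the difluoromethyl member and C4-C1 at 2.19 Å at the transition state of the cyanomethyl member.

How far have the bond orders moved by then? You need the convention here: bond orders are Wiberg bond orders in the IAO basis, at B3LYP-D3(BJ)/def2-SVP. Take the hydrogen member as your example: C4-C1 has covered 31% of the way to its product bond order at the transition state of the hydrogen member, and S2-C9 has covered 24% of the way to its product bond order. And how evenly do the two new bonds form in each member? The calculation gives a synchronicity of 0.87 at the transition state of the hydrogen member and a synchronicity of 0.93 at the transition state of the methyl member. The remaining two members show a synchronicity of 0.86 at the transition state of the difluoromethyl member and a synchronicity of 0.88 at the transition state of the cyanomethyl member.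

Now step back to the two ends of the reaction. In the calculation, in rising order of the reaction energy in electronic energy between the separate, relaxed molecules of the two sides at ωB97M-V/def2-TZVP//B3LYP-D3(BJ)/def2-SVP in the gas phase: the difluoromethyl member, -56.8 kcal/mol, and the cyanomethyl member, -56.3 kcal/mol, about the same; the hydrogen member, -49.8 kcal/mol; the methyl member, -48.1 kcal/mol.

Does the reaction energy go along with the barrier here?

Among the four members, in every pair that differs in both, the lower barrier in electronic energy above the separated molecules at ωB97M-V/def2-TZVP//B3LYP-D3(BJ)/def2-SVP in the gas phase goes with the lower reaction energy between the separate, relaxed molecules of the two sides.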